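The methyl member: `C[C:9]#[N+:1][S-:5].C[C:3](c1cccnc1)=[CH2:8]>>C[C:9]1=[N:1][S:5][CH2:8][C@@:3]1(C)c1cccnc1`. The hydrogen member: `[CH:9]#[N+:1][S-:5].C[C:3](c1cccnc1)=[CH2:8]>>C[C@:3]1(c2cccnc2)[CH:9]=[N:1][S:5][CH2:8]1`. Taken from left to right as drawn, each of the two reactions is a 1,3-dipolar cycloaddition of a nitrile sulfide to an alkene.

One change separates the two structures: C9 carries a methyl group in the methyl member and a hydrogen atom in the hydrogen member. Left-hand side, both members: two separate molecules. One is the nitrile sulfide, a chain C9, N1, S5, drawn with a C9-N1 triple bond, a positive charge on N1 and a negative charge on S5. The other is the alkene, with a C3-C8 double bond; C8 is a methylene end, and C3 bears a methyl group of its own and a pyridine ring. Right-hand side, both members: one neutral molecule with a five-membered ring. Going round that ring: C9, N1, S5, C8, C3. Two bonds form, C9-C3 and S5-C8. No link between atoms is gone, but C9-N1 is double on the right-hand side, and C3-C8 drops to a single bond. Both formal charges are gone. The changed group sits on C9, itself an atom whose bonds change: on the left-hand side at the end of the nitrile sulfide chain, on the right-hand side on the ring carbon between N1 and C3.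

Lower means further towards the negative; at 1.0 kcal/mol or less apart, two reaction energies are too close to call; the structures of reactants and products were optimised once, at B3LYP-D3(BJ)/def2-SVP, and both levels use them; a reaction energy is, for both members, the difference between the separate, relaxed molecules of the two sides, left-hand side subtracted from right-hand side; neither the kind of energy nor the medium changes: each number is an electronic reaction energy in the gas phase. The methyl member's reaction energy at B3LYP-D3(BJ)/def2-SVP amounts to -39.6 kcal/mol, the hydrogen member's to -42.2 kcal/mol: a difference of 2.6 kcal/mol, and the hydrogen member lies lower. The methyl member has a reaction energy of -36.7 kcal/mol at B3LYP-D3(BJ)/def2-TZVP, the hydrogen member one of -39.9 kcal/mol; the hydrogen member's reaction energy is the lower of the two, by 3.2 kcal/mol. The hydrogen member's reaction energy less the methyl member's equals the energy of an exchange on paper, in which the hydrogen member's reaction runs forwards and the methyl member's backwards. From B3LYP-D3(BJ)/def2-SVP to B3LYP-D3(BJ)/def2-TZVP, +2.9 kcal/mol is the shift of the methyl member's reaction energy and +2.3 kcal/mol that of the hydrogen member's; the difference between the two changes by 0.6 kcal/mol, from -2.6 kcal/mol to -3.2 kcal/mol. For 1,143 counted pairs from 638 reactions of the class, one reaction energy shifts by 3.6 kcal/mol and a pair's difference by 0.5 kcal/mol (median sizes); in eight pairs out of ten the difference changes by 1.1 kcal/mol at most; ranking is possible at B3LYP-D3(BJ)/def2-SVP for 887 pairs: at B3LYP-D3(BJ)/def2-TZVP the ranking comes out the same in 827, opposite in none, too close to call in 60; the pairs counted for the class include this pair. Given a further pair from this class, the difference at B3LYP-D3(BJ)/def2-SVP serves as the estimate at B3LYP-D3(BJ)/def2-TZVP, to within 1.1 kcal/mol eight times out of ten; the ranking is kept in 827 of 887 ranked pairs; a difference changes by 0.5 kcal/mol in the median, a reaction energy on its own shifts by 3.6 kcal/mol: at least twice as much; whether either level is right in itself, these counts do not say. This pair's own difference changes by 0.6 kcal/mol between the two settings, within the rule's 1.1 kcal/mol; the ranking is the same both times: the hydrogen member lies lower at B3LYP-D3(BJ)/def2-SVP and at B3LYP-D3(BJ)/def2-TZVP.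

How often such an estimate holds was counted on some computed cases of the class; for further cases it may hold less often.

With the geometries unchanged, a better level, ωB97M-V/def2-TZVP, gives reaction energies of -47.7 kcal/mol for the methyl member and -50.2 kcal/mol for the hydrogen member.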